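At what point between reactant and product does the transition state of the step below lie, and how high is it? The step is drawn as `O=C(C(F)(F)F)/[CH:9]=[S+:4]/[O-:8].FC(F)(F)[C:7]#[CH:2]>>O=C(C(F)(F)F)[C@@H:9]1[S:4][O:8][C:7](C(F)(F)F)=[CH:2]1`. The step drawn here, read from left to right, is a 1,3-dipolar cycloaddition of a sulfine (a thiocarbonyl oxide) to an alkyne. This sulfine has two forms, and this step starts from the one with the larger group on carbon across from the oxygen; its barrier and reaction energy count from that form alone. Here partner A is `O=C(/[CH:9]=[S+:4]/[O-:8])C(F)(F)F`, which bears S4, O8 and C9, and partner B is `[CH:2]#[C:7]C(F)(F)F`, which bears C2 and C7.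

C9 bears a carbonyl group that carries a trifluoromethyl group, and it is doubly bonded to S4, which holds O8. In partner B, C7 bears a trifluoromethyl group and C2 bears a hydrogen. Two bonds must form, C9-C2 and O8-C7, so a ring of five atoms closes: C9, S4, O8, C7 and C2. C9-S4 drops to a single bond. C2-C7, triple in partner B, is a double bond in the product.

How long are the new bonds at the saddle point? The optimised structure shows 2.25 Å for C9-C2 and 2.07 Å for O8-C7 at the transition state. At the other end of the path stand a C9-C2 distance of 1.52 Å at the product end of the path and an O8-C7 distance of 1.35 Å.

The charges are IAO charges and the bond orders are of Wiberg's kind, in the IAO basis, at B3LYP-D3(BJ)/def2-SVP. Which of the two new bonds has come further? The bond order of C9-C2 at the transition state, 0.33, and that of O8-C7, 0.32, are about the same. On average the two forming bonds stand at 31% of their change in bond order at the transition state. Among the bonds already present in the partners, the saddle point has a bond order of 1.30 for C9-S4, a bond order of 2.47 for C2-C7 and a bond order of 1.20 for S4-O8. The transition state is early, and the path has a single stage.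

What motion carries the system across? The calculation has a single imaginary frequency of 452i cm-1, and of the stretching of the two forming bonds in the imaginary mode, C9-C2 makes up 52%.

Now the energies: unless something else is named, barriers are counted from the complex of the two partners and given in electronic energy, in the gas phase, at ωB97M-V/def2-TZVP//B3LYP-D3(BJ)/def2-SVP. What does it cost to bend each partner into its shape at the saddle point? The electronic distortion energy of partner B at B3LYP-D3(BJ)/def2-SVP in the gas phase, 9.9 kcal/mol, is smaller than that of partner A, 11.7 kcal/mol. Which pair of frontier orbitals lies closer? The gap from the HOMO of partner B to the LUMO of partner A at B3LYP-D3(BJ)/def2-SVP, 4.8 eV, is smaller than the gap from the HOMO of partner A to the LUMO of partner B at B3LYP-D3(BJ)/def2-SVP, 7.8 eV.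

How high is the climb? The calculation gives a barrier that comes to 24.1 kcal/mol above the complex of the two partners, in electronic energy at ωB97M-V/def2-TZVP//B3LYP-D3(BJ)/def2-SVP in the gas phase. Where does the step end? The path finishes with a reaction energy that comes to -51.7 kcal/mol between the minima at the two ends of the path, in electronic energy at ωB97M-V/def2-TZVP//B3LYP-D3(BJ)/def2-SVP in the gas phase.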